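Which bonds have to be made and which broken in `C[CH:8]=[CH2:1].C[CH:6](CN)[CH3:2]>>C[CH2:8][CH3:1].C[C:6](CN)=[CH2:2]`? C8-H6 and C1-H2 form, C6-H6 and C2-H2 break, C6-C2 rises to a double bond, and C8-C1 drops to a single bond.

A class means here the same pattern of bonds that form, break or change their order, between the same elements; its members are steps of two public data sets, computed anew.

What are the two molecules? The one that takes up hydrogen is propene, a three-carbon chain with its double bond between C8 and C1. C8 carries the methyl group and one hydrogen, and C1 is a methylene end with two hydrogens. The other molecule is isobutylamine, which is saturated throughout.

What sits at the carbons that give up hydrogen? C6 is a tertiary carbon: it bears H6, a methyl group, an aminomethyl group and C2. C2 is a methyl carbon, and H2 is one of its three hydrogens. The two hydrogens therefore leave neighbouring carbons, and they arrive on neighbouring carbons.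

Where does each hydrogen go? H6 passes from C6 to C8, and H2 passes from C2 to C1. At the saddle point, the reacting atoms C8, C1, H2, C2, C6 and H6 form a ring of six atoms.

Does the rest of the amine take part? The nitrogen keeps both of its hydrogens, and the carbon of the aminomethyl group stays bonded to C6. The methyl groups on C8 and C6 stay as drawn. All four species are neutral.

What is new in the products? Propane is saturated: C8 now bears the former H6, and C1 is a methyl carbon bearing the former H2. In the unsaturated amine, C6 bears no hydrogen, and C2 is a methylene end.

Both barriers are electronic energies in the gas phase, counted from the separated molecules, on geometries from B3LYP-D3(BJ)/def2-SVP. +0.6 kcal/mol: by so much this step's barrier moves from M06-2X/def2-TZVP, 50.5 kcal/mol, to ωB97M-V/def2-TZVP, 51.1 kcal/mol. The 71 steps of its class computed alike show +0.4 kcal/mol in the median for that change, eight of ten between -0.2 kcal/mol and +1.1 kcal/mol: this step lies inside that span. The class's median move, +0.4 kcal/mol, is small: what counts on a next step of this class computed alike is the allowance: the barrier at M06-2X/def2-TZVP with the median added came within 0.7 kcal/mol of the barrier at ωB97M-V/def2-TZVP in eight of ten or more of these steps. For this step too the sum came within the allowance: 50.9 kcal/mol, 0.2 kcal/mol from its barrier at ωB97M-V/def2-TZVP; taken as it is, the barrier at M06-2X/def2-TZVP misses that at ωB97M-V/def2-TZVP by 0.6 kcal/mol; this step is one of the 71 steps counted.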